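`CCOC(=O)[C@H:2]([CH:7]=[CH2:4])[O:8][C:6]#[N:9]`

Two bonds define this step: N9-C4 forms and O8-C2 breaks. The starting material is the allylic cyanate `CCOC(=O)[C@H:2]([CH:7]=[CH2:4])[O:8][C:6]#[N:9]`, in which O8 links the stereocentre C2 to the cyanate carbon C6, and C2 also bears the ester group and the vinyl unit made of C7 and C4. In the product `CCOC(=O)/[CH:2]=[CH:7]/[CH2:4][N:9]=[C:6]=[O:8]` the nitrogen N9 is attached to the former terminal carbon C4. The remaining four bonds adjust as the drawn structures show. C2-C7 rises to a double bond, while C7-C4 drops to a single bond. On the heteroatom side, C6-O8 rises to a double bond, and N9-C6 drops to a double bond from the triple bond of the cyanate. At the saddle point the reacting atoms form a ring of six atoms, with the ester carbonyl group s-cis to the forming C2-C7 double bond.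

The saddle point and the minima on both sides were optimised at B3LYP-D3(BJ)/def2-SVP in the gas phase; every other level treated below is a single point on those structures. What is open is a matter of numbers. How high is the barrier at the geometry's own level? What does each of the other levels give for the same saddle point? How many kilocalories separate each of them from the geometry's own level?

As to convention, barriers are counted from the reactant at its lowest located minimum; unless something else is named they are given in electronic energy, in the gas phase, at B3LYP-D3(BJ)/def2-SVP. For the barrier itself, keeping the structures of the saddle point and of the minima on both sides as B3LYP-D3(BJ)/def2-SVP gave them, the barrier in electronic energy above the reactant at its lowest located minimum in the gas phase is 12.1 kcal/mol at B3LYP-D3(BJ)/def2-SVP, 10.6 kcal/mol at B3LYP-D3(BJ)/6-31G(d), 19.2 kcal/mol at M06-2X/6-311+G(d,p) and 15.4 kcal/mol at PBE0-D3(BJ)/def2-SVP.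

The reaction energies form a separate set. The geometry's own level yields a reaction energy of -37.8 kcal/mol in electronic energy between the separate, relaxed molecules of the two sides at B3LYP-D3(BJ)/def2-SVP in the gas phase. With the other basis set the calculation finds a reaction energy of -35.0 kcal/mol in electronic energy between the separate, relaxed molecules of the two sides at B3LYP-D3(BJ)/6-31G(d)//B3LYP-D3(BJ)/def2-SVP in the gas phase. Next comes a reaction energy of -32.1 kcal/mol in electronic energy between the separate, relaxed molecules of the two sides at M06-2X/6-311+G(d,p)//B3LYP-D3(BJ)/def2-SVP in the gas phase. The fourth value is a reaction energy of -40.3 kcal/mol in electronic energy between the separate, relaxed molecules of the two sides at PBE0-D3(BJ)/def2-SVP//B3LYP-D3(BJ)/def2-SVP in the gas phase.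

The shifts in the barrier are taken in the same order of levels. Set against B3LYP-D3(BJ)/def2-SVP, B3LYP-D3(BJ)/6-31G(d)//B3LYP-D3(BJ)/def2-SVP lowers the barrier, counted from the reactant at its lowest located minimum, by 1.5 kcal/mol, both in electronic energy in the gas phase. Set against B3LYP-D3(BJ)/def2-SVP, M06-2X/6-311+G(d,p)//B3LYP-D3(BJ)/def2-SVP raises the barrier, counted from the reactant at its lowest located minimum, by 7.1 kcal/mol, both in electronic energy in the gas phase. Set against B3LYP-D3(BJ)/def2-SVP, PBE0-D3(BJ)/def2-SVP//B3LYP-D3(BJ)/def2-SVP raises the barrier, counted from the reactant at its lowest located minimum, by 3.2 kcal/mol, both in electronic energy in the gas phase.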